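One position varies in this series: the group hanging on the dimethyl carbon of a terminal alkyne, and four groups are tried there, trifluoroacetyl, 3-furyl, 2-furyl and propanoyl. The alkynes are `C#CC(C)(C)C(=O)C(F)(F)F` for trifluoroacetyl, `C#CC(C)(C)c1ccoc1` for 3-furyl, `C#CC(C)(C)c1ccco1` for 2-furyl and `C#CC(C)(C)C(=O)CC` for propanoyl. The partner never changes: it is the dichloroketene `O=C=C(Cl)Cl`.

Writing out one member is enough to fix the labels: `O=[C:8]=[C:1](Cl)Cl.CC(C)(C(=O)C(F)(F)F)[C:4]#[CH:9]>>CC(C)(C(=O)C(F)(F)F)[C:4]1=[CH:9][C:1](Cl)(Cl)[C:8]1=O`. All four members use the same numbers. C1 is the ketene carbon with the two chlorines, C8 is the ketene carbon with the oxygen, C4 is the inner alkyne carbon carrying the dimethyl carbon, and C9 is the terminal alkyne carbon with its hydrogen. Two bonds form, C1-C9 and C8-C4. C1-C8 drops to a single bond. C4-C9 is drawn triple on the left and double on the right. The product is drawn with a four-membered ring holding a ketone, a neighbouring carbon with both chlorines, and a ring double bond.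

Now where the variation sits. Going out from C4, the chain runs to the dimethyl carbon and then to the varied group, so that group is attached one atom away from C4 and touches no reacting atom directly. C9 carries only its hydrogen in every member.

As drawn, the four fall into two pairs. Trifluoroacetyl and propanoyl are both ketone groups, with a carbonyl carbon joined to the dimethyl carbon. They differ beyond that carbonyl: a trifluoromethyl group in one, an ethyl chain in the other. The 3-furyl and 2-furyl groups are the same five-membered ring with one oxygen, and they differ in the point of attachment. In 2-furyl the attached ring carbon is bonded to the ring oxygen, and in 3-furyl it sits one atom away from that oxygen.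

Open questions for later me: how high is the barrier for each member, what else changes from member to member, and how far has each new bond come at the saddle point?

Energies come next. The level is ωB97M-V/def2-TZVP//B3LYP-D3(BJ)/def2-SVP in the gas phase, the energies are given in electronic energy and a barrier is counted from the separated molecules, unless something else is named. In rising order of the barrier in electronic energy above the separated molecules at ωB97M-V/def2-TZVP//B3LYP-D3(BJ)/def2-SVP in the gas phase: the 2-furyl member, 16.9 kcal/mol, and the 3-furyl member, 17.0 kcal/mol, and the propanoyl member, 17.3 kcal/mol, and the trifluoroacetyl member, 17.5 kcal/mol, about the same. The four cover a range of 0.6 kcal/mol between the lowest and the highest value of the barrier in electronic energy above the separated molecules at ωB97M-V/def2-TZVP//B3LYP-D3(BJ)/def2-SVP in the gas phase in the series.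

Does the reaction energy change along with the barrier? Among the ketone groups, the calculation has a reaction energy of -55.5 kcal/mol in electronic energy between the separate, relaxed molecules of the two sides at ωB97M-V/def2-TZVP//B3LYP-D3(BJ)/def2-SVP in the gas phase for the trifluoroacetyl member. Beside it stands a reaction energy of -56.0 kcal/mol in electronic energy between the separate, relaxed molecules of the two sides at ωB97M-V/def2-TZVP//B3LYP-D3(BJ)/def2-SVP in the gas phase for the propanoyl member. The furyl rings bring a reaction energy of -57.7 kcal/mol in electronic energy between the separate, relaxed molecules of the two sides at ωB97M-V/def2-TZVP//B3LYP-D3(BJ)/def2-SVP in the gas phase for the 3-furyl member. Next to that comes a reaction energy of -56.8 kcal/mol in electronic energy between the separate, relaxed molecules of the two sides at ωB97M-V/def2-TZVP//B3LYP-D3(BJ)/def2-SVP in the gas phase for the 2-furyl member.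

On to the saddle point itself. The bond orders are of Wiberg's kind, in the IAO basis and the charges are IAO charges, at B3LYP-D3(BJ)/def2-SVP. Where does it lie along the path? The transition state is early in all four members.

Which of the two new bonds has come further? Among the ketone groups, C8-C4 is further along than C1-C9 at the transition state of the trifluoroacetyl member. In numbers, C8-C4 has made 51% of its change in bond order at the transition state of the trifluoroacetyl member, and C1-C9 has made 12% of its change in bond order. For the other ketone group, at the transition state of the propanoyl member, C1-C9 is less advanced than C8-C4. In numbers, C8-C4 has made 54% of its change in bond order at the transition state of the propanoyl member, and C1-C9 has made 14% of its change in bond order. Turning to the rings, C8-C4 has made 55% of its change in bond order at the transition state of the 3-furyl member, and C1-C9 has made 14% of its change in bond order. The remaining ring gives this: C8-C4 has made 51% of its change in bond order at the transition state of the 2-furyl member, and C1-C9 has made 13% of its change in bond order.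

What does that look like as a length? C8-C4 is the bond to measure. The ketone groups come with a C8-C4 distance of 1.76 Å at the transition state of the trifluoroacetyl member and a C8-C4 distance of 1.73 Å at the transition state of the propanoyl member. The furyl rings come with a C8-C4 distance of 1.72 Å at the transition state of the 3-furyl member and a C8-C4 distance of 1.76 Å at the transition state of the 2-furyl member.

Charges are the remaining thing to compare across the pairs. What does C8, the ketene carbon bearing the oxygen, carry in each member? The ketone groups show a charge of 0.30 e on C8 at the transition state of the trifluoroacetyl member and a charge of 0.31 e on C8 at the transition state of the propanoyl member. The furyl rings show a charge of 0.31 e on C8 at the transition state of the 3-furyl member and a charge of 0.31 e on C8 at the transition state of the 2-furyl member. And C9, the alkyne carbon with the hydrogen? With the ketone groups it carries a charge of -0.09 e on C9 at the transition state of the trifluoroacetyl member and a charge of -0.10 e on C9 at the transition state of the propanoyl member. With the furyl rings it carries a charge of -0.11 e on C9 at the transition state of the 3-furyl member and a charge of -0.11 e on C9 at the transition state of the 2-furyl member.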